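A: Start from the structures: `Fc1ccc(C[CH:3]=[O+:4][BH3-:8])cc1>>Fc1ccc(C[CH2:3][O:4][BH2:8])cc1`. On the left, C3 carries one hydrogen, a methylene group and a double bond to O4. The methylene group links C3 to a six-membered aromatic ring, and that ring has a fluorine para to the side chain.

B: And the other side of O4?

A: O4 has a formal positive charge and a single bond to B8. B8 has a formal negative charge and three hydrogens, and H8 is one of those three.

B: Which bonds must change to reach the right-hand structure?

A: H8-C3 forms and B8-H8 breaks. C3-O4 drops to a single bond. On the right, C3 bears two hydrogens, the former H8 among them, and B8 keeps two hydrogens. Neither O4 nor B8 has a formal charge there. The ring and its fluorine are drawn alike on both sides.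

B: So H8 travels between two neighbours of O4?

A: Yes. B8 and C3 are each bonded to O4 on the left, and each is bonded to O4 on the right.

A: As drawn, from left to right, this step is a hydride shift from boron to carbon in the Lewis adduct of a borane and a carbonyl compound.

B: Then three things are open: the place of the transition state, the height of the barrier and the position of H8 along the way. On what footing do we count energies and bond orders?

A: What follows is electronic energy at B3LYP-D3(BJ)/def2-SVP in the gas phase wherever nothing else is named, with each barrier counted from the minimum at the reactant end of the path. For the bonds, charges are IAO charges and bond orders are Wiberg bond orders in the IAO basis.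

B: Where does the transition state lie?

A: The transition state lies at 1% of the stretch of the path in which the bonds change.

B: And how far along is it by bond order?

A: The two forming and breaking bonds have made 6% of their change in bond order at the transition state, on average: by that measure (under 40% early, over 60% late) it is early; where it lies on the way, in per cent of the stretch, is another measure.

B: How high is the barrier?

A: The climb comes out as a barrier of 15.5 kcal/mol in electronic energy above the minimum at the reactant end of the path at B3LYP-D3(BJ)/def2-SVP in the gas phase. Beside it stands a barrier of 13.7 kcal/mol in electronic energy above the minimum at the reactant end of the path at ωB97M-V/def2-TZVP//B3LYP-D3(BJ)/def2-SVP in the gas phase. Along the path the bonds change in one stage.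

B: Where does H8 stand between B8 and C3?

A: 1% into the stretch of the path in which the bonds change, the electronic energy at B3LYP-D3(BJ)/def2-SVP in the gas phase stands at 15.5 kcal/mol above the minimum at the reactant end of the path; H8-C3 is 2.11 Å long (bond order 0.06), B8-H8 is 1.24 Å long (0.88).

B: Stay with H8-C3 and B8-H8. What do those two bonds show further on?

A: 98% into that stretch the energy stands at -14.8 kcal/mol; H8-C3 is 1.12 Å long (bond order 0.88), B8-H8 is 2.01 Å long (0.04). The point at 98% of that stretch is not the path's end: its energy stands 23.4 kcal/mol above the minimum at the product end of the path. The calculation gives a -38.2 kcal/mol reaction energy in electronic energy between the minima at the two ends of the path at B3LYP-D3(BJ)/def2-SVP in the gas phase.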